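I start with what the forecaster could see. It could see the structures and the bonds that change. It could see no number of the calculation. Here is the step as drawn: `CC(=O)[N:7]=[S@:1](c1cccnc1)[CH2:2][C:8](C)=[CH2:6]>>CC(=O)[N:7]([CH2:6][C:8](C)=[CH2:2])[S:1]c1cccnc1`.

I go through the drawing atom by atom. S1 carries the pyridyl ring, N7 and the methylene carbon C2. N7 carries the acetyl group. C2 is joined to C8, and C8 carries a methyl group and a double bond to the methylene end C6. On the right, N7 is bonded to C6, and S1 keeps the pyridyl ring. So C6-N7 forms and C2-S1 breaks. C6-C8 drops to a single bond and C8-C2 rises to a double bond. Sulfur and nitrogen stay bonded on both sides, but S1-N7 drops from a double to a single bond. As drawn, from left to right, this step is a [2,3] rearrangement of an allyl sulfilimine to an N-allyl sulfenamide.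

Now the forecaster's reasoning, step by step. The forecaster reasoned that no charges or radicals would be generated. It reasoned that the acetyl group would draw on the nitrogen lone pair and raise the barrier somewhat. It thought the pyridyl ring on sulfur would withdraw electron density and ease the cleavage of C2-S1. The forecaster judged the methyl group on C8 to be roughly a wash. The forecaster inferred a single value for the barrier from this balance. For the geometry, the forecaster reasoned that the long and soft C2-S1 bond should be clearly stretched at the transition state. It thought the shorter and stiffer C6-N7 bond should be the tighter of the two at that point. It reasoned that both bond changes should stand at a comparable stage on their own scales. The forecaster concluded that the transition state should be central.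

Now I take the height of the barrier. Unless something else is named, barriers are counted from the minimum at the reactant end of the path and given in free energy (low modes after Grimme, 1 M), in the gas phase, at ωB97M-V/def2-TZVP//B3LYP-D3(BJ)/def2-SVP. The climb comes out as a barrier of 20.7 kcal/mol at ωB97M-V/def2-TZVP//B3LYP-D3(BJ)/def2-SVP in the gas phase, in free energy (low modes after Grimme, 1 M), above the minimum at the reactant end of the path. The blind forecast of 22.0 kcal/mol for the barrier in free energy (low modes after Grimme, 1 M) above the minimum at the reactant end of the path at ωB97M-V/def2-TZVP//B3LYP-D3(BJ)/def2-SVP in the gas phase was 1.3 kcal/mol too high, which counts as a hit. The full step carries a -19.7 kcal/mol reaction energy at ωB97M-V/def2-TZVP//B3LYP-D3(BJ)/def2-SVP in the gas phase, in free energy (low modes after Grimme, 1 M), between the minima at the two ends of the path.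

Next I go to the saddle point itself. It has a single imaginary frequency of 205i cm-1. Of the stretching of the two forming and breaking bonds in the imaginary mode, C6-N7 makes up 70%.

I take the breaking bond now. It begins as C2-S1 at 1.88 Å at the reactant end of the path. Next comes C2-S1 at 2.51 Å at the transition state. The forecast of 2.40 Å for C2-S1 was 0.11 Å too short, which counts as a hit.

The forming bond is next. The optimised saddle point has C6-N7 at 2.35 Å. The forecast of 2.10 Å for C6-N7 was 0.25 Å too short. The new bond finishes as C6-N7 at 1.47 Å at the product end of the path.

I need one convention for the remaining questions: the charges are IAO charges and the bond orders are of Wiberg's kind, in the IAO basis, at B3LYP-D3(BJ)/def2-SVP. I start with the two heteroatoms. Sulfur has 0.87 e on S1 at the reactant end of the path and 0.57 e on S1 at the transition state. Nitrogen has -0.70 e on N7 at the reactant end of the path and -0.57 e on N7 at the transition state.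

How far have the bonds come? The two drawn changes show C6-N7 with a bond order of 0.25 and C2-S1 with a bond order of 0.32. The allyl frame shows C8-C2 with a bond order of 1.43 and C6-C8 with a bond order of 1.49. C6-N7 has covered 25% of the way to its product bond order. C2-S1 has covered 62% of the way to its product bond order. C2-S1 is further along than C6-N7 at the transition state. The forecaster expected a comparable stage, but the two bond changes stand further apart than that. On average the two forming and breaking bonds stand at 44% of their change in bond order at the transition state. The blind forecast that the transition state would be central holds: the transition state is central.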